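`C/[N:2]=[N+:4](\C)[N-:7]C(=O)C(F)(F)F.C[Se][CH:1]=[CH2:3]`

How high is the barrier of the step below, and what does the number depend on? In the three-nitrogen chain, N2 carries a methyl group. N4, in the middle, carries the second methyl group and the positive charge. N7 carries the negative charge and the trifluoroacetyl group. In the alkene, C1 carries the methylseleno group and C3 is a methylene end. The step as drawn is `C/[N:2]=[N+:4](\C)[N-:7]C(=O)C(F)(F)F.C[Se][CH:1]=[CH2:3]>>C[Se][C@H:1]1[N:7](C(=O)C(F)(F)F)[N:4](C)[N:2](C)[CH2:3]1`.

The step drawn here, read from left to right, is a 1,3-dipolar cycloaddition of an azimine to an alkene.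

N2-C3 and N7-C1 are the new bonds, and they close a five-membered ring. C3-C1 drops to a single bond. N2-N4 drops to a single bond as well.

The forecaster reasoned that the trifluoroacetyl group would pull electron density out of the dipole. It reasoned that the selenium lone pair would push density into the alkene. The forecaster judged that this electronic match and the weak nitrogen-nitrogen bonds of the dipole should ease the barrier. For the reaction energy, two carbon-nitrogen bonds would replace a carbon-carbon pi bond and the delocalized nitrogen system. The forecaster argued that two adjacent nitrogen-nitrogen single bonds and an amide nitrogen in the ring should limit the energy released.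

Unless something else is named, an energy here is an electronic energy at ωB97M-V/def2-TZVP on geometries from B3LYP-D3(BJ)/def2-SVP in the gas phase, and a barrier is counted from the separated molecules.

The calculation arrives at a barrier of 9.6 kcal/mol in electronic energy above the separated molecules at ωB97M-V/def2-TZVP//B3LYP-D3(BJ)/def2-SVP in the gas phase. The blind forecast of 14.0 kcal/mol for the barrier in electronic energy above the separated molecules at ωB97M-V/def2-TZVP//B3LYP-D3(BJ)/def2-SVP in the gas phase lies 4.4 kcal/mol over the calculated value.

Zero-point energy comes first, with a barrier of 10.9 kcal/mol in electronic energy with zero-point energy above the separated molecules at ωB97M-V/def2-TZVP//B3LYP-D3(BJ)/def2-SVP in the gas phase. The enthalpy of activation is the enthalpy of the saddle point minus that of the separated molecules, which puts thermal energy and the pressure-volume term on top of the zero-point energy. This kind of energy gives a barrier of 10.4 kcal/mol in enthalpy above the separated molecules at ωB97M-V/def2-TZVP//B3LYP-D3(BJ)/def2-SVP in the gas phase. Next stands a barrier of 24.8 kcal/mol in free energy (harmonic, 1 atm) above the separated molecules at ωB97M-V/def2-TZVP//B3LYP-D3(BJ)/def2-SVP in the gas phase. The low modes get their own treatment in a barrier of 25.3 kcal/mol in free energy (low modes after Grimme, 1 atm) above the separated molecules at ωB97M-V/def2-TZVP//B3LYP-D3(BJ)/def2-SVP in the gas phase. The standard state is the last choice, and it yields a barrier of 22.9 kcal/mol in free energy (harmonic, 1 M) above the separated molecules at ωB97M-V/def2-TZVP//B3LYP-D3(BJ)/def2-SVP in the gas phase. With the low modes treated as before, the same switch yields a barrier of 23.4 kcal/mol in free energy (low modes after Grimme, 1 M) above the separated molecules at ωB97M-V/def2-TZVP//B3LYP-D3(BJ)/def2-SVP in the gas phase.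

Now the level of theory. The barrier in electronic energy above the separated molecules in the gas phase, always with the saddle point and the minima on both sides as optimised at B3LYP-D3(BJ)/def2-SVP, comes to 2.2 kcal/mol at B3LYP-D3(BJ)/def2-SVP, 4.5 kcal/mol at M06-2X/6-31G(d), 5.5 kcal/mol at ωB97X-D/def2-SVP, 11.9 kcal/mol at ωB97X-D/def2-TZVP and 9.6 kcal/mol at ωB97M-V/def2-TZVP. Going from B3LYP-D3(BJ)/def2-SVP to M06-2X/6-31G(d)//B3LYP-D3(BJ)/def2-SVP, in electronic energy in the gas phase, raises the barrier, counted from the separated molecules, by 2.3 kcal/mol. In the same way, going from B3LYP-D3(BJ)/def2-SVP to ωB97X-D/def2-SVP//B3LYP-D3(BJ)/def2-SVP, in electronic energy in the gas phase, raises the barrier, counted from the separated molecules, by 3.3 kcal/mol. Finally, going from B3LYP-D3(BJ)/def2-SVP to ωB97X-D/def2-TZVP//B3LYP-D3(BJ)/def2-SVP, in electronic energy in the gas phase, raises the barrier, counted from the separated molecules, by 9.6 kcal/mol.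

Now to where the step leads. The path ends with a reaction energy in electronic energy between the minima at the two ends of the path at B3LYP-D3(BJ)/def2-SVP in the gas phase that comes to -33.1 kcal/mol. The same path has a reaction energy in electronic energy between the minima at the two ends of the path at ωB97M-V/def2-TZVP//B3LYP-D3(BJ)/def2-SVP in the gas phase that comes to -37.4 kcal/mol. The two sides also show a reaction energy in electronic energy between the separate, relaxed molecules of the two sides at ωB97M-V/def2-TZVP//B3LYP-D3(BJ)/def2-SVP in the gas phase that comes to -49.4 kcal/mol. The blind forecast of -22.0 kcal/mol for the reaction energy in electronic energy between the separate, relaxed molecules of the two sides at ωB97M-V/def2-TZVP//B3LYP-D3(BJ)/def2-SVP in the gas phase lies 27.4 kcal/mol over the calculated value.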